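When I look at a drawing like this one, I check what sits on each reacting atom before anything else: `N#Cc1ccc([N:2]=[N+:9]=[N-:5])cc1.N#C[C:8](C#N)=[CH2:7]>>N#Cc1ccc([N:2]2[N:9]=[N:5][CH2:7][C:8]2(C#N)C#N)cc1`. On the left, N2 carries a benzene ring with a cyano group on the opposite ring carbon. N9 is the middle nitrogen of the chain and N5 is its open end, with nothing attached. On the alkene, C8 holds two cyano groups and C7 is a plain methylene end with two hydrogens. So the two ends of the nitrogen chain meet the two ends of the alkene in a definite way: N2 goes to the carbon with the cyano groups, and N5 goes to the methylene.

As drawn, from left to right, this step is a 1,3-dipolar cycloaddition of an azide to an alkene.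

Two bonds form, N2-C8 and N5-C7, and the product is a five-membered ring. In the drawing, N2-N9 drops to a single bond, and so does C8-C7. At the saddle point the reacting atoms form a ring of five atoms.

As a bench chemist I have two plain questions. How high is the barrier to reach that saddle point? And how far does the number differ from one level of theory to another? The saddle point and the minima on both sides were optimised at B3LYP-D3(BJ)/def2-SVP, and every other level here is a single point on those geometries. Here the level is B3LYP-D3(BJ)/def2-SVP in the gas phase, energies are told in electronic energy and a barrier is measured from the separated molecules, save where something else is named.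

On that footing, the step has a barrier of 12.2 kcal/mol at B3LYP-D3(BJ)/def2-SVP in the gas phase, in electronic energy, above the separated molecules. Taking the dispersion term away from the energy gives a barrier of 20.6 kcal/mol at B3LYP/def2-SVP//B3LYP-D3(BJ)/def2-SVP in the gas phase, in electronic energy, above the separated molecules. A change of basis set brings a barrier of 10.5 kcal/mol at B3LYP-D3(BJ)/6-31G(d)//B3LYP-D3(BJ)/def2-SVP in the gas phase, in electronic energy, above the separated molecules. The next functional on the list comes out with a barrier of 16.4 kcal/mol at M06-2X/6-31G(d)//B3LYP-D3(BJ)/def2-SVP in the gas phase, in electronic energy, above the separated molecules. The last functional appears twice, first with a barrier of 16.8 kcal/mol at ωB97X-D/def2-SVP//B3LYP-D3(BJ)/def2-SVP in the gas phase, in electronic energy, above the separated molecules. Its second entry is a barrier of 18.0 kcal/mol at ωB97X-D/6-311+G(d,p)//B3LYP-D3(BJ)/def2-SVP in the gas phase, in electronic energy, above the separated molecules.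

Now the ring product against the two starting molecules. The geometry's own level gives a reaction energy of -15.8 kcal/mol at B3LYP-D3(BJ)/def2-SVP in the gas phase, in electronic energy, between the separate, relaxed molecules of the two sides. Next on the list stands a reaction energy of -7.4 kcal/mol at B3LYP/def2-SVP//B3LYP-D3(BJ)/def2-SVP in the gas phase, in electronic energy, between the separate, relaxed molecules of the two sides. The change of basis set brings a reaction energy of -17.1 kcal/mol at B3LYP-D3(BJ)/6-31G(d)//B3LYP-D3(BJ)/def2-SVP in the gas phase, in electronic energy, between the separate, relaxed molecules of the two sides. The next functional yields a reaction energy of -22.5 kcal/mol at M06-2X/6-31G(d)//B3LYP-D3(BJ)/def2-SVP in the gas phase, in electronic energy, between the separate, relaxed molecules of the two sides. The last two entries are a reaction energy of -22.3 kcal/mol at ωB97X-D/def2-SVP//B3LYP-D3(BJ)/def2-SVP in the gas phase, in electronic energy, between the separate, relaxed molecules of the two sides and a reaction energy of -19.2 kcal/mol at ωB97X-D/6-311+G(d,p)//B3LYP-D3(BJ)/def2-SVP in the gas phase, in electronic energy, between the separate, relaxed molecules of the two sides.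

What does each change do to the barrier, set against the level of the geometry? Take the dispersion term to start with: at B3LYP-D3(BJ)/def2-SVP, in electronic energy, the D3(BJ) dispersion term lowers the barrier, counted from the separated molecules, by 8.4 kcal/mol. For the basis set, going from B3LYP-D3(BJ)/def2-SVP to B3LYP-D3(BJ)/6-31G(d)//B3LYP-D3(BJ)/def2-SVP, in electronic energy in the gas phase, lowers the barrier, counted from the separated molecules, by 1.7 kcal/mol. Turning to the next functional, going from B3LYP-D3(BJ)/def2-SVP to M06-2X/6-31G(d)//B3LYP-D3(BJ)/def2-SVP, in electronic energy in the gas phase, raises the barrier, counted from the separated molecules, by 4.2 kcal/mol. Then comes the last functional, where going from B3LYP-D3(BJ)/def2-SVP to ωB97X-D/def2-SVP//B3LYP-D3(BJ)/def2-SVP, in electronic energy in the gas phase, raises the barrier, counted from the separated molecules, by 4.6 kcal/mol. Finally, going from B3LYP-D3(BJ)/def2-SVP to ωB97X-D/6-311+G(d,p)//B3LYP-D3(BJ)/def2-SVP, in electronic energy in the gas phase, raises the barrier, counted from the separated molecules, by 5.8 kcal/mol.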